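Take the four-membered ring on the left of `O=[C:4]1[CH:5]=[CH:2][C@H:1]1C1OCCO1>>O=[C:4]=[CH:5]/[CH:2]=[CH:1]\C1OCCO1`. C4 carries the carbonyl oxygen, C5 and C2 are joined by the ring's double bond, and C1 carries a hydrogen and a five-membered ring with two oxygens. So one end of the bond between C4 and C1 sits on the carbonyl carbon, and the other sits on the carbon with that oxygen-bearing ring.

The step drawn here, read from left to right, is an electrocyclic ring opening of a cyclobutenone to a vinylketene.

What has to change? C4-C1 breaks, and the four-membered ring is gone. Compare the two drawings and you see the rest: C4-C5 rises to a double bond, C2-C1 rises to a double bond, and C5-C2 drops to a single bond. Now you have your questions. How far has the breaking bond stretched at the transition state? Where do the other bonds stand at that point? Which end of the breaking bond takes up charge?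

The bond orders are of Wiberg's kind, in the IAO basis and the charges are IAO charges, at B3LYP-D3(BJ)/def2-SVP. You start with C4-C1 measuring 1.57 Å at the reactant end of the path, and the saddle point has C4-C1 measuring 2.17 Å at the transition state. Its bonding there comes to C4-C1 with a bond order of 0.38, and C4-C1 has made 62% of its change in bond order. And the other bonds? The optimised structure has C4-C5 with a bond order of 1.33, C2-C1 with a bond order of 1.36 and C5-C2 with a bond order of 1.43. This is a late transition state.

Now the charges. The carbonyl end of the bond has a charge of 0.38 e on C4 at the reactant end of the path, and then a charge of 0.42 e on C4 at the transition state. The other end has a charge of -0.17 e on C1 at the reactant end of the path, and then a charge of -0.27 e on C1 at the transition state.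

How high is the climb? The setting, unless another is named: electronic energy, ωB97X-D/def2-TZVP//B3LYP-D3(BJ)/def2-SVP, the gas phase; a barrier is measured from the reactant at its lowest located minimum. The path has a single stage. The calculation has the molecule crossing a 31.6 kcal/mol barrier above the reactant at its lowest located minimum, in electronic energy at ωB97X-D/def2-TZVP//B3LYP-D3(BJ)/def2-SVP in the gas phase. And where does it end up? The step closes with a -1.1 kcal/mol reaction energy between the reactant and the product, each at its lowest located minimum, in electronic energy at ωB97X-D/def2-TZVP//B3LYP-D3(BJ)/def2-SVP in the gas phase.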